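`COC(=O)[C@]1(NC(C)=O)C[C@H:1]2[C:8](=O)[O:5][C@@H:2]1[CH:4]=[CH:3]2>>O=[C:8]=[O:5].COC(=O)[C@]1(NC(C)=O)C[CH:1]=[CH:3][CH:4]=[CH:2]1`

`COC[C@@]1(C(=O)OC)C[C@H:1]2[C:8](=O)[O:5][C@@H:2]1[CH:4]=[CH:3]2>>O=[C:8]=[O:5].COC[C@@]1(C(=O)OC)C[CH:1]=[CH:3][CH:4]=[CH:2]1`

Read from left to right, both reactions drawn here are of one class: each is a retro-Diels-Alder loss of carbon dioxide from the bicyclic adduct of a 2-pyrone and an alkene.

One substituent separates the acetamido member from the methoxymethyl member: an acetamido group in the first, a methoxymethyl group in the second, with the rest of the drawing shared. Start with the skeleton, common to both. Bridgeheads C1 and C2 are joined by three bridges of two atoms each. One bridge is the lactone: C8, which carries the carbonyl oxygen and is bonded to C1, and the ring oxygen O5, bonded to C2. Another is the alkene, with C3 on C1 and C4 on C2. The third is a methylene carbon on C1 and an unlabelled quaternary carbon on C2.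

That quaternary carbon carries a methyl ester in both members, and the changed group sits there too, attached through nitrogen in the acetamido member and through a methylene carbon in the methoxymethyl member. So the changed group stands next to C2, an atom that loses a bond, and the methylene carbon lies between its carbon and C1. The quaternary carbon itself neither gains nor loses a bond.

Bond changes, same for both: C1-C8 breaks and C2-O5 breaks. No bond forms between atoms that were apart. C1-C3 rises to a double bond, C4-C2 rises to a double bond, O5-C8 rises to a double bond, and C3-C4 drops to a single bond. The products are carbon dioxide, made of C8, O5 and the carbonyl oxygen, and a six-carbon ring diene that keeps the quaternary carbon with both its substituents.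

Electronic energy and the level B3LYP-D3(BJ)/def2-SVP apply to every barrier here; one set of geometries, from the gas phase, serves both media; for either member a barrier is the height above the reactant at its lowest located minimum; at 1.0 kcal/mol or less a gap counts as too close to call.

In the gas phase, the acetamido member has a barrier of 29.9 kcal/mol and the methoxymethyl member one of 34.3 kcal/mol; the gap is 4.4 kcal/mol, and the lower barrier is the acetamido member's.

In a conductor-like polarizable continuum model of toluene one finds a barrier of 29.4 kcal/mol for the acetamido member and of 33.4 kcal/mol for the methoxymethyl member: the two lie 4.0 kcal/mol apart, and the acetamido member has the lower barrier.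

The acetamido member's barrier moves by -0.5 kcal/mol from the gas phase to the conductor-like model of toluene, the methoxymethyl member's by -0.9 kcal/mol; the methoxymethyl member's barrier less the acetamido member's makes a gap of +4.4 kcal/mol before the change and of +4.0 kcal/mol after, a move of 0.4 kcal/mol.

Among 115 counted pairs that 117 reactions of the class form, a single barrier moves by a median of 1.0 kcal/mol, the gap of a pair by a median of 0.2 kcal/mol, signs left aside; eight of ten gaps stay within 0.3 kcal/mol; of the 26 pairs with a called gap in the gas phase the order is the same in the conductor-like model of toluene for 25, the other way round for none and too close to call for 1; this pair is among those counted.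

If a further pair of this class is in question, what the gap is in the gas phase serves as the estimate in the conductor-like model of toluene, and eight of ten stay within 0.3 kcal/mol of that; against a gap's 0.2 kcal/mol, a barrier's own median move is 1.0 kcal/mol: twice as much or more; these numbers leave aside how near the continuum model comes to the truth.

This pair's gap moves by 0.4 kcal/mol, beyond the allowance of 0.3 kcal/mol; the order of the two holds, with the acetamido member the lower in the gas phase as in the conductor-like model of toluene.

How often such an estimate holds was counted on some computed cases of the class; for further cases it may hold less often.

The gas-phase barriers are better taken from ωB97M-V/def2-TZVP, which on the same geometries gives 37.8 kcal/mol for the acetamido member and 42.6 kcal/mol for the methoxymethyl member.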